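Which bonds have to be made and broken in `C[C:9]1(C)[CH:2]=[CH:5][CH:7]=[C:4](C(F)(F)F)[S:3]1>>C[C:9](C)=[CH:2]/[CH:5]=[CH:7]\[C:4](C(F)(F)F)=[S:3]`?

The step drawn here, read from left to right, is a six-electron ring opening of a 2H-thiopyran, in which the bond from sulfur to the saturated ring carbon breaks, to an open-chain thiocarbonyl compound with a cis middle double bond.

The bond that has to be broken is S3-C9, and no bond forms between atoms that stand apart in the reactant. The reactant is a six-membered ring of one sulfur atom and five carbon atoms, with two carbon-carbon double bonds in it. Those double bonds are C2-C5 and C7-C4, and S3 is joined by single bonds to C4 and C9. C9 is the saturated carbon and carries two methyl groups. C4 carries the trifluoromethyl group, and C2, C5 and C7 each carry one hydrogen.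

With S3-C9 gone, the ring is open and the bonds along the chain are drawn anew. S3-C4 rises to a double bond, the thiocarbonyl group of the product. C9-C2 rises to a double bond, and C5-C7 rises to a double bond as well. C2-C5 drops to a single bond, and C7-C4 drops to a single bond. The product is an open chain of six atoms, with sulfur at one end and C9 at the other, in which three double bonds alternate with two single bonds.

Each reaction energy is the difference between the reactant and the product, each at its lowest located minimum: what the product side has, less what the reactant side has; throughout this class one molecule becomes another; the level is B3LYP-D3(BJ)/def2-SVP in the gas phase, for geometries and harmonic frequencies too; each species counts as an ideal gas at 1 atm, 298.15 K. The electronic reaction energy of this step, 16.9 kcal/mol, becomes 13.7 kcal/mol in free energy: the correction amounts to -3.2 kcal/mol. Over all 14,077 computed steps in which one molecule becomes another, whatever their class, none larger than 26 non-hydrogen atoms, the median correction is 0.0 kcal/mol, four in five from -1.7 kcal/mol to +2.8 kcal/mol; without a class to go by, the estimate is the electronic reaction energy itself, give or take 2.8 kcal/mol. -2.8 kcal/mol is the median correction of 290 counted steps of this one class; four in five of them lie from -3.5 kcal/mol to -2.0 kcal/mol; this step's own correction lies inside that range. The reaction energy in free energy of a further step of this class is estimated by its electronic reaction energy less 2.8 kcal/mol, the margin being 0.8 kcal/mol (how far that range reaches from its median); what the margin covers is the correction's spread, not the error of a reaction energy. Here the rule by the count of molecules leaves 16.9 kcal/mol as it stands, and the calculation gives 13.7 kcal/mol: a gap of 3.2 kcal/mol, outside that rule's margin of 2.8 kcal/mol. By the class's median, 16.9 kcal/mol less 2.8 kcal/mol, the estimate for this step is 14.1 kcal/mol: a gap of 0.4 kcal/mol to the computed 13.7 kcal/mol, inside the class's margin of 0.8 kcal/mol; here the class's rule comes nearer. This step's electronic reaction energy is better taken from ωB97M-V/def2-TZVP, which on the same geometries gives +24.7 kcal/mol.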